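I start with what is drawn. The reactant is `C=C=CC`, with labels `[CH2:7]=[C:5]=[CH:8][CH3:3]`. C5 is the middle carbon of the cumulated pair of double bonds. C7 is the terminal carbon on one side and carries H7. C8 sits on the other side and carries the methyl carbon C3, which holds H3. The products are `C#CC=C` and `[H][H]`.

Now the bonds. C3-H3 breaks. C7-H7 breaks. H3-H7 forms. In the carbon chain, C3-C8 rises to a double bond, C8-C5 drops to a single bond, and C7-C5 gains a further bond and is drawn triple in the product. I count the atoms that must meet: H3, C3, C8, C5, C7, H7. The reacting atoms form a ring of six at the transition state.

What would one say from the structures alone? The forecaster reasoned that the methyl carbon stands next to the cumulated system, so that its bond to hydrogen should be the weaker one. It expected this bond to stretch ahead of the new bond between the two hydrogens, which should grow as the hydrogens are pushed toward each other. The forecaster pictured all of this as a single event over one transition state, and it expected no intermediate. The forecaster argued that two bonds to hydrogen are paid for only one new bond, so that the reaction should cost energy. The forecaster concluded that the transition state should therefore lie late. The forecaster thought that a cyclic arrangement imposed on a rigid cumulated chain should be costly to reach. It expected the stiff bond to hydrogen at the terminal carbon to add to the barrier.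

Now I walk the path. Two conventions before anything else. On energies: barriers are counted from the minimum at the reactant end of the path; unless something else is named they are given in electronic energy, in the gas phase, at B3LYP-D3(BJ)/def2-SVP. On bonds: by bond order is meant the Wiberg bond order in the IAO basis.

I look at the three bonds to hydrogen at the start of the stretch. 3% into the stretch of the path in which the bonds change, the electronic energy at B3LYP-D3(BJ)/def2-SVP in the gas phase stands at 44.8 kcal/mol above the minimum at the reactant end of the path; H3-H7 is 1.62 Å long (bond order 0.04), C3-H3 is 1.19 Å long (0.88), C7-H7 is 1.14 Å long (0.88).

Where is the top? In the calculation, the transition state comes at 40% of the stretch of the path in which the bonds change. I commit to that spot and ask how the two breaking bonds compare there: at the transition state, C3-H3 and C7-H7 are about equally far along. On the placement of that saddle point, the blind forecast that the transition state would be late does not hold: judged by how far the bond changes have come, the transition state is central.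

How high is it? The path's summit shows a barrier in electronic energy above the minimum at the reactant end of the path at B3LYP-D3(BJ)/def2-SVP in the gas phase that comes to 78.2 kcal/mol. A second level on the same geometry yields a barrier in electronic energy above the minimum at the reactant end of the path at ωB97M-V/def2-TZVP//B3LYP-D3(BJ)/def2-SVP in the gas phase that comes to 82.3 kcal/mol. The blind forecast of 72.0 kcal/mol for the barrier in electronic energy above the minimum at the reactant end of the path at B3LYP-D3(BJ)/def2-SVP in the gas phase lies 6.2 kcal/mol under the calculated value.

Next I want the sequence. I check each bond's midpoint in turn. For the methyl side, C3-H3 reaches half of its change at 34% of the stretch of the path in which the bonds change. For the new bond, H3-H7 reaches half of its change at 39% of that stretch. As to which moves when, the blind forecast that C3-H3 would change before H3-H7 along the path stays open: the calculation does not settle it.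

Then the far end. I look at the same three distances once the hydrogens have left the carbons. 100% into the stretch of the path in which the bonds change, the electronic energy at B3LYP-D3(BJ)/def2-SVP in the gas phase stands at 60.3 kcal/mol above the minimum at the reactant end of the path; H3-H7 is 0.76 Å long (bond order 0.94), C3-H3 is 2.22 Å long (0.04), C7-H7 is 2.07 Å long (0.05).

One question is left: how many stages does the path have? The blind forecast that the path would run in one stage holds: the path has a single stage.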